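I start with what the drawings give me. The first molecule is `C[C:2](c1ccccc1)=[N+:5]=[N-:1]`. C2 carries a methyl group and a phenyl ring, and it is double-bonded to N5. N5 bears the formal positive charge, and the terminal N1 bears the negative one. The other molecule is `C1[CH:6]=[CH:9]1`, a ring of three carbons. C6 and C9 share its double bond, each holds one hydrogen, and a methylene carbon bridges them.

Now the product, `C[C@@:2]1(c2ccccc2)[N:5]=[N:1][C@H:9]2C[C@@H:6]12`. C2 is bonded to C6. N1 is bonded to C9. So two new bonds appear: C2-C6 forms and N1-C9 forms. C2-N5 drops to a single bond. C6-C9 drops to a single bond as well. The formal charges on the two nitrogens are gone. C2 keeps its methyl and phenyl groups and now has four single bonds. The three-carbon ring survives, joined to the new ring along C6-C9.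

I count the reacting atoms: C2, N5, N1, C9, C6. At the saddle point they form a ring of five atoms.

The saddle point and the minima on both sides were optimised at B3LYP-D3(BJ)/def2-SVP in the gas phase. Every other level is a single point on those geometries. That leaves me with questions. How high is the barrier at the geometry's own level? What number does each of the other levels give for the same climb? How much energy does the reaction set free at each level? And by how much does each level differ from the geometry's own?

I fix the convention before any number: energies are given in electronic energy at B3LYP-D3(BJ)/def2-SVP in the gas phase, unless something else is named, and a barrier is counted from the separated molecules.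

Barriers come next, one level after another. Computed throughout, the barrier in electronic energy above the separated molecules in the gas phase, always with the saddle point and the minima on both sides as optimised at B3LYP-D3(BJ)/def2-SVP, comes to 5.2 kcal/mol at B3LYP-D3(BJ)/def2-SVP, 13.3 kcal/mol at B3LYP/def2-SVP, 4.6 kcal/mol at PBE0-D3(BJ)/def2-SVP and 6.4 kcal/mol at PBE0-D3(BJ)/def2-TZVP.

I ask about the dispersion term on its own. Here at B3LYP-D3(BJ)/def2-SVP, in electronic energy, the D3(BJ) dispersion term lowers the barrier, counted from the separated molecules, by 8.1 kcal/mol.

Now the reaction energies, in the same order of levels. The geometry's own level yields a reaction energy in electronic energy between the separate, relaxed molecules of the two sides at B3LYP-D3(BJ)/def2-SVP in the gas phase that comes to -54.6 kcal/mol. With the dispersion term left out I get a reaction energy in electronic energy between the separate, relaxed molecules of the two sides at B3LYP/def2-SVP//B3LYP-D3(BJ)/def2-SVP in the gas phase that comes to -47.2 kcal/mol. Next stands a reaction energy in electronic energy between the separate, relaxed molecules of the two sides at PBE0-D3(BJ)/def2-SVP//B3LYP-D3(BJ)/def2-SVP in the gas phase that comes to -63.3 kcal/mol. The remaining level has a reaction energy in electronic energy between the separate, relaxed molecules of the two sides at PBE0-D3(BJ)/def2-TZVP//B3LYP-D3(BJ)/def2-SVP in the gas phase that comes to -61.0 kcal/mol.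

Only the shifts against the geometry's own level remain. For the barrier, set against B3LYP-D3(BJ)/def2-SVP, PBE0-D3(BJ)/def2-SVP//B3LYP-D3(BJ)/def2-SVP moves the barrier, counted from the separated molecules, by 0.6 kcal/mol, which counts as about the same, both in electronic energy in the gas phase. Then, set against B3LYP-D3(BJ)/def2-SVP, PBE0-D3(BJ)/def2-TZVP//B3LYP-D3(BJ)/def2-SVP raises the barrier, counted from the separated molecules, by 1.2 kcal/mol, both in electronic energy in the gas phase.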